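Let us start with what stands on the board. The reactant `C=[C:8]1[C-:9](N)[C@@H:7](C)[N@H+:4]1C` is a ring of four atoms: N4, C8, C9 and C7. N4 is drawn as an ammonium nitrogen with a methyl group and one hydrogen. C8 bears a methylene group outside the ring through a double bond. C9 is drawn with the negative charge and bears an amino group. C7 is a stereocentre with a methyl group and a hydrogen, bonded to both N4 and C9.

Now the product, `C=[C:8](/[C:9](N)=[CH:7]/C)[NH:4]C`. It is an open chain and both formal charges are gone. The bond N4-C7 breaks. The bond C9-C7 rises to a double bond. N4 stays on C8 as a methylamino group, and the methylene group on C8 is still there, so we end with two double bonds joined through C8 and C9. At the saddle point the reacting atoms form a ring of four atoms.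

What we want to know today is not only how high the climb out of the reactant is. How does that height depend on the level at which we evaluate it? What does the dispersion term contribute? And how does the reaction energy move along?

Here is our convention for the energies: the level is B3LYP-D3(BJ)/def2-SVP in the gas phase and the energies are given in electronic energy, unless something else is named; a barrier is counted from the minimum at the reactant end of the path.

For this ring opening the calculation finds that the barrier in electronic energy above the minimum at the reactant end of the path in the gas phase, always with the saddle point and the minima on both sides as optimised at B3LYP-D3(BJ)/def2-SVP, comes to 6.0 kcal/mol at B3LYP-D3(BJ)/def2-SVP, 5.9 kcal/mol at B3LYP/def2-SVP and 8.3 kcal/mol at ωB97M-V/def2-TZVP.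

The reaction energies go on a separate part of the board. With the geometry's own level the calculation gives a -59.8 kcal/mol reaction energy in electronic energy between the minima at the two ends of the path at B3LYP-D3(BJ)/def2-SVP in the gas phase. Next to it we write a -60.3 kcal/mol reaction energy in electronic energy between the minima at the two ends of the path at B3LYP/def2-SVP//B3LYP-D3(BJ)/def2-SVP in the gas phase. The third entry from the calculation is a -57.2 kcal/mol reaction energy in electronic energy between the minima at the two ends of the path at ωB97M-V/def2-TZVP//B3LYP-D3(BJ)/def2-SVP in the gas phase.

Now the shifts of the barrier. As for dispersion, at B3LYP-D3(BJ)/def2-SVP, in electronic energy, the D3(BJ) dispersion term moves the barrier, counted from the minimum at the reactant end of the path, by 0.1 kcal/mol, which counts as about the same. As for the remaining level, going from B3LYP-D3(BJ)/def2-SVP to ωB97M-V/def2-TZVP//B3LYP-D3(BJ)/def2-SVP, in electronic energy in the gas phase, raises the barrier, counted from the minimum at the reactant end of the path, by 2.3 kcal/mol.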